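How far does the barrier of this step shift between two levels of theory, and what should I allow for on a next step of its kind?

Start with what the drawing shows, the groups on and next to the reacting atoms: `C=[CH:8][N:9](C)C.N/[CH:6]=[CH:2]\O>>C=[CH:8][C@@H:2](O)[C@@H:6](N)[N:9](C)C`. A carbon-carbon bond forms, a carbon-nitrogen bond forms, a carbon-nitrogen bond breaks and a carbon-carbon double bond becomes a single bond: this pattern the step shares with the other members of its class, steps that start from two molecules, all from a public data set, all recomputed alike. Membership goes by the changing bonds and by which of them share an atom, not by what else the molecules bear; the largest member has 10 non-hydrogen atoms.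

One molecule has a vinyl group on a dimethylamino nitrogen: N9 bears two methyl groups and is bonded to C8, and C8 bears one hydrogen and a methylene end. The other molecule has a double bond between C2 and C6. C2 bears a hydroxyl group and one hydrogen, C6 bears an amino group and one hydrogen, and the hydroxyl and amino groups stand cis across that double bond. In the step, C8-C2 forms, N9-C6 forms, N9-C8 breaks, and C2-C6 drops to a single bond. At the saddle point the reacting atoms C8, C2, C6 and N9 form a ring of four atoms. New in the product are the vinyl group on C2, which also bears its hydroxyl group, and the dimethylamino group on C6, which also bears its amino group; C2 and C6 are now stereocentres.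

Gas phase, electronic energies, barriers from the separated molecules; the geometries come from B3LYP-D3(BJ)/def2-SVP. The barrier of this step: 50.8 kcal/mol at B3LYP-D3(BJ)/def2-SVP; 54.1 kcal/mol at ωB97M-V/def2-TZVP; the move, +3.3 kcal/mol. Among the 217 steps of its class computed alike the median move is +3.7 kcal/mol; between +2.1 kcal/mol and +5.5 kcal/mol lie eight of ten: this step lies inside that span. With the median of the class added, the barrier at B3LYP-D3(BJ)/def2-SVP met the one at ωB97M-V/def2-TZVP within 1.8 kcal/mol in eight of ten or more of the counted steps; the same sum and allowance serve for a next step computed alike. If nothing is added, this step's barrier at B3LYP-D3(BJ)/def2-SVP is 3.3 kcal/mol off the one at ωB97M-V/def2-TZVP; with the median added the sum reads 54.5 kcal/mol and misses by 0.4 kcal/mol: within the allowance. This step belongs to the 217 steps counted.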